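`c1cc([C:7]2=[CH:2][CH2:6][CH2:8]2)ccn1`

Bonds to make and break, by label: C8-C6, C8-C7, C2-C6 and C7-C2, all in `c1cc([C:7]2=[CH:2][CH2:6][CH2:8]2)ccn1>>c1cc([C:7]([CH:2]=[CH2:6])=[CH2:8])ccn1`. As drawn, from left to right, this step is an electrocyclic ring opening of a cyclobutene.

Notes to self on the reactant, `[CH:2]1=[C:7](c2ccncc2)[CH2:8][CH2:6]1`: a four-membered carbon ring, with C7, C2, C6 and C8 in that order round the ring and the double bond between C7 and C2. C7 carries the pyridine ring, attached through the ring carbon opposite the nitrogen. C2 carries one hydrogen. C6 and C8 are methylene carbons with two hydrogens each, and the single bond joining them lies across the ring from C7-C2. So the substituent stands on one alkene carbon alone, and the other three carbons of the four-membered ring bear hydrogen only.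

Now the changes. C8-C6 breaks, and that opens the ring. C8-C7 rises to a double bond, C2-C6 rises to a double bond, and C7-C2 drops to a single bond. Each new double bond sits on a pair of carbons already joined in the ring, so no pair of atoms is newly connected.

The product, `[CH2:6]=[CH:2][C:7](=[CH2:8])c1ccncc1`, is an open-chain diene. New in it are the double bonds C8-C7 and C2-C6, which leave C8 and C6 as methylene ends, while C7 still bears the pyridine ring and C2 its hydrogen. Every carbon keeps its hydrogens, so the two structures are isomers. The pyridine ring and its nitrogen stand outside the bonds that change. Each atom in both structures is formally uncharged.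

Gas phase, electronic energies, barriers from the reactant at its lowest located minimum; the geometries come from B3LYP-D3(BJ)/def2-SVP. This step's barrier is 37.1 kcal/mol at M06-2X/def2-TZVP and 37.1 kcal/mol at ωB97M-V/def2-TZVP: it moves by 0.0 kcal/mol. For that change the class's median is +0.3 kcal/mol over 208 steps computed alike; eight of ten lie between 0.0 kcal/mol and +0.9 kcal/mol; this step lies at the lower edge of that span. The class's median move, +0.3 kcal/mol, is small: what counts on a next step of this class computed alike is the allowance: the barrier at M06-2X/def2-TZVP with the median added came within 0.6 kcal/mol of the barrier at ωB97M-V/def2-TZVP in eight of ten or more of these steps. On this step itself 37.1 kcal/mol with the median added gives 37.4 kcal/mol, 0.3 kcal/mol from the 37.1 kcal/mol at ωB97M-V/def2-TZVP: within that allowance.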